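For the step `c1ccc(-[c:6]2nc[cH:1][n:7][n:9]2)cc1.C[C:2]#[CH:4]>>C[c:2]1[cH:1]cn[c:6](-c2ccccc2)[cH:4]1.[N:7]#[N:9]`, how high is the barrier, how long are C6-N9 and N7-C1 at the transition state, and does that transition state come early?

The forecaster thought of the driving force at once: a very stable diatomic would leave and a new aromatic ring would form. The forecaster reasoned that a product side so far below the reactants would call for a transition state that resembles the reactants. It reasoned that the approach of propyne should dominate that transition state, and that the rupture of the nitrogen bridge should count for less. The forecaster concluded that the transition state would be early. C6-N9 and N7-C1 should therefore stay close to their starting lengths and should be only modestly stretched. The forecaster then argued about the height of the barrier. It thought that the phenyl group on C6 would slightly weaken the ring as an electron acceptor. It thought that the methyl group on C2 would make the alkyne a marginally better donor. The forecaster judged propyne to be an unactivated alkyne all the same. It expected a further cost from the freedom of motion that two molecules would give up on coming together. The forecaster inferred a value for the barrier from these points.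

Now to the calculation, after a reading of the drawing. In the ring of the left-hand molecule, C6 carries the phenyl group and is bonded to N9, N9 is bonded to N7, and N7 is bonded to C1. The alkyne has its methyl group on C2, and C4 is its terminal carbon. Two bonds form, C6-C4 and C1-C2. Two bonds break, C6-N9 and N7-C1, and N7 and N9 leave the ring as dinitrogen. The third ring nitrogen stays in place with its neighbouring carbon, so the new ring holds these two atoms along with C1, C2, C4 and C6. The product keeps the phenyl group on C6 and the methyl group on C2.

As drawn, from left to right, this step is a Diels-Alder reaction of a triazine or pyridazine with an alkyne in which dinitrogen leaves in the same kinetic step. From the saddle point the path followed at this level leads down to the aromatic ring and N2 and passes the bicyclic adduct's geometry without stopping at a minimum. Partner A is `c1ccc(-[c:6]2nc[cH:1][n:7][n:9]2)cc1`, which bears C1, C6, N7 and N9, and partner B is `[CH:4]#[C:2]C`, which bears C2 and C4.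

Take the breaking bonds one at a time. The optimised structures have C6-N9 measuring 1.34 Å at the reactant end of the path and C6-N9 measuring 1.40 Å at the transition state. The forecast of 1.42 Å for C6-N9 is 0.02 Å longer than the calculated value and counts as a hit. For the second breaking bond, the path gives N7-C1 measuring 1.33 Å at the reactant end of the path and N7-C1 measuring 1.39 Å at the transition state. The forecast of 1.40 Å for N7-C1 is 0.01 Å longer than the calculated value and counts as a hit.

The new carbon-carbon bonds supply the remaining lengths. The saddle point has C6-C4 measuring 2.16 Å and C1-C2 measuring 2.13 Å. Then come C6-C4 measuring 1.41 Å at the product end of the path and C1-C2 measuring 1.40 Å.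

The motion across the saddle point is the next matter. The optimised structure has a single imaginary frequency of 519i cm-1. Of the stretching of the four forming and breaking bonds in the imaginary mode, C1-C2 makes up 53%, and of the stretching of the four forming and breaking bonds in the imaginary mode, C6-C4 makes up 44%. Of the stretching of the four forming and breaking bonds in the imaginary mode, C6-N9 makes up 1%, and of the stretching of the four forming and breaking bonds in the imaginary mode, N7-C1 makes up 2%.

By bond order is meant the Wiberg bond order in the IAO basis, by charge the IAO charge, at B3LYP-D3(BJ)/def2-SVP. With that settled, how far has each bond come? The bond order of C6-C4 at the transition state, 0.36, and that of C1-C2, 0.37, are about the same. The bond order of C6-N9 at the transition state, 1.18, is smaller than that of N7-C1, 1.24. Within the nitrogen pair and the alkyne, the saddle point has an N9-N7 bond order of 1.65 at the transition state and a C4-C2 bond order of 2.42. C6-C4 has covered 26% of the way to its product bond order, and C1-C2 has covered 27% of the way to its product bond order. C6-N9 has covered 16% of the way to its product bond order, and N7-C1 has covered 17% of the way to its product bond order. The structure has a synchronicity of 0.84 at the transition state. The four forming and breaking bonds have made 21% of their change in bond order on average at the transition state. The blind forecast that the transition state would be early holds: the saddle point is early.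

The course of the path comes next. The path runs in two stages through a single transition state, with no minimum between them. Along the path C1-C2 and C6-C4 change together, and along the path N7-C1 and C6-N9 change together. On charge, partner A has taken up 0.08 e of charge at the transition state, and partner B has given up 0.08 e of charge at the transition state.

The energies remain. For these, what follows is free energy (low modes after Grimme, 1 atm) at ωB97M-V/def2-TZVP on geometries from B3LYP-D3(BJ)/def2-SVP in the gas phase wherever nothing else is named, with each barrier counted from the separated molecules. The whole step carries a reaction energy of -95.8 kcal/mol in free energy (low modes after Grimme, 1 atm) between the separate, relaxed molecules of the two sides at ωB97M-V/def2-TZVP//B3LYP-D3(BJ)/def2-SVP in the gas phase. The climb to the saddle point divides between the partners: the 23.1 kcal/mol of electronic energy to distort partner A, the 14.0 kcal/mol of electronic energy to distort partner B and the electronic interaction energy of -15.3 kcal/mol between them add up to the barrier of 21.8 kcal/mol in electronic energy above the separated molecules at B3LYP-D3(BJ)/def2-SVP in the gas phase. The electronic distortion energy of partner B at B3LYP-D3(BJ)/def2-SVP in the gas phase, 14.0 kcal/mol, is smaller than that of partner A, 23.1 kcal/mol.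

Now the barrier asked for in the question. With the saddle point and the minima on both sides kept as optimised at B3LYP-D3(BJ)/def2-SVP, the barrier in free energy (low modes after Grimme, 1 atm) above the separated molecules in the gas phase comes to 35.1 kcal/mol at B3LYP-D3(BJ)/def2-SVP, 33.6 kcal/mol at B3LYP-D3(BJ)/6-31G(d), 38.2 kcal/mol at M06-2X/def2-TZVP, 31.5 kcal/mol at PBE0-D3(BJ)/def2-SVP and 37.6 kcal/mol at ωB97M-V/def2-TZVP. The blind forecast of 33.0 kcal/mol for the barrier in free energy (low modes after Grimme, 1 atm) above the separated molecules at ωB97M-V/def2-TZVP//B3LYP-D3(BJ)/def2-SVP in the gas phase lies 4.6 kcal/mol under the calculated value.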